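`c1coc(-[c:7]2[cH:2]cc[c:5]([O:11][CH2:4][CH:6]=[CH2:8])[cH:10]2)n1`

The bonds to be made and broken are C10-C8, which forms, and O11-C4, which breaks, in the reaction `c1coc(-[c:7]2[cH:2]cc[c:5]([O:11][CH2:4][CH:6]=[CH2:8])[cH:10]2)n1>>C1=C[CH:2]=[C:7](c2ncco2)[C@H:10]([CH2:8][CH:6]=[CH2:4])[C:5]1=[O:11]`. As drawn, from left to right, this step is a Claisen-type [3,3]-sigmatropic rearrangement of an allyl vinyl or allyl aryl ether, sulfide or amine. In the reactant, O11 links the ring carbon C5 to an allyl chain of C4, C6 and C8, with C4 as the methylene carbon on oxygen and C8 as the methylene end of the double bond. C10 is the ring carbon between C5 and C7, it still carries a hydrogen, and C7 bears the oxazole ring. Reading across to the drawn product, C5-O11 rises to a double bond and C10-C5 drops to a single bond. C7-C10 drops to a single bond and C2-C7 rises to a double bond. In the chain, C6-C8 drops to a single bond and C4-C6 rises to a double bond. The carbon ring stays six-membered, and C10 now carries hydrogen, C5, C7 and C8, while C4 has become the methylene end of the allyl chain. The atoms O11, C4, C6, C8, C10 and C5 make up a ring of six, and C2-C7 lies outside it.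

Here the level is B3LYP-D3(BJ)/def2-SVP in the gas phase, energies are told in electronic energy and a barrier is measured from the minimum at the reactant end of the path, save where something else is named. By bond order is meant the Wiberg bond order in the IAO basis. Along the path, the atoms to follow are C10 and C8, then O11 and C4. In the calculation, the point at 26% of the stretch of the path in which the bonds change has an electronic energy at B3LYP-D3(BJ)/def2-SVP in the gas phase of 23.3 kcal/mol above the minimum at the reactant end of the path, with 2.44 Å for C10-C8 (bond order 0.12), 1.75 Å for O11-C4 (0.68). Where does the transition state lie? The transition state is reached at 54% of the stretch of the path in which the bonds change. How high does it stand? The climb comes out as a 31.6 kcal/mol barrier at B3LYP-D3(BJ)/def2-SVP in the gas phase, in electronic energy, above the minimum at the reactant end of the path. Beside it stands a 37.7 kcal/mol barrier at ωB97M-V/def2-TZVP//B3LYP-D3(BJ)/def2-SVP in the gas phase, in electronic energy, above the minimum at the reactant end of the path. How far have the forming and breaking bonds moved at that saddle point? At the transition state the two forming and breaking bonds stand, on average, at 54% of their change in bond order; under 40% counts as early and over 60% as late, so it is central; the per cent of the stretch measures something else, the place on the way. There, O11, C4, C6, C8, C10 and C5 lie roughly as in the chair form of cyclohexane, not as in its boat form. The path has a single stage. Attention returns to C10-C8 and O11-C4. In the computed path, the point at 73% of the stretch of the path in which the bonds change has an electronic energy at B3LYP-D3(BJ)/def2-SVP in the gas phase of 28.1 kcal/mol above the minimum at the reactant end of the path, with 1.96 Å for C10-C8 (bond order 0.62), 2.28 Å for O11-C4 (0.14). From the point at 73% of that stretch the energy has 18.8 kcal/mol yet to fall to the minimum at the product end of the path. The step comes out with a 9.3 kcal/mol reaction energy at B3LYP-D3(BJ)/def2-SVP in the gas phase, in electronic energy, between the minima at the two ends of the path.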